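In `[N:1]#[C:4][O:5][CH2:9]/[CH:6]=[CH:2]/c1ccc(C#N)cc1` a cyanate group is bound through O5 to the methylene carbon C9. C9 is joined to C6, and C6 is doubly bonded to C2, which carries a benzene ring with a cyano group in the para position. The cyanate itself runs from O5 through C4 to the terminal nitrogen N1. In the product `[CH2:9]=[CH:6][C@H:2]([N:1]=[C:4]=[O:5])c1ccc(C#N)cc1` the same aryl-bearing carbon C2 holds an isocyanate group through N1, and C9 has become the end of a vinyl group. Written with labels, the step is `N#Cc1ccc(/[CH:2]=[CH:6]/[CH2:9][O:5][C:4]#[N:1])cc1>>N#Cc1ccc([C@@H:2]([N:1]=[C:4]=[O:5])[CH:6]=[CH2:9])cc1`. N1-C2 forms and O5-C9 breaks. C9-C6 rises to a double bond while C6-C2 drops to a single bond, and within the former cyanate C4-O5 rises to a double bond as the triple bond N1-C4 gives up one of its bonds. The reacting atoms form a ring of six atoms at the transition state.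

From these structures alone a forecaster worked out what the path should look like. The forecaster reasoned that nothing beyond this cyclic shift of bonds takes place, so that the path would run in one stage with no intermediate. It reasoned that the isocyanate should be the more stable isomer, and it therefore expected an early transition state. The forecaster judged the cyanate to be a fairly good leaving group, so it expected the carbon-oxygen bond to loosen before the nitrogen-carbon bond closes. The forecaster thought that the aryl group on C2 would oppose a build-up of positive charge there, and that this would raise the barrier somewhat without altering the sequence. Its estimate of the barrier combined the expected ease of this kind of shift with that retarding effect.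

Two conventions are needed to follow the path from the reactant end. For the energies, the level is B3LYP-D3(BJ)/def2-SVP in the gas phase and the energies are given in electronic energy, unless something else is named; a barrier is counted from the minimum at the reactant end of the path. For the state of the bonds, charges are IAO charges and bond orders are Wiberg bond orders in the IAO basis.

The place to look on the climb is the pair of bonds at the two ends of the allyl unit, the one to oxygen and the contact to nitrogen: at 26% of the stretch of the path in which the bonds change the electronic energy at B3LYP-D3(BJ)/def2-SVP in the gas phase is 13.3 kcal/mol above the minimum at the reactant end of the path, with N1-C2 at 2.54 Å (bond order 0.12), O5-C9 at 1.99 Å (0.38). As to the position of the saddle point, the transition state comes at 32% of the stretch of the path in which the bonds change. There the calculation finds a barrier in electronic energy above the minimum at the reactant end of the path at B3LYP-D3(BJ)/def2-SVP in the gas phase that comes to 13.6 kcal/mol. A single-point energy on the same geometry yields a barrier in electronic energy above the minimum at the reactant end of the path at ωB97M-V/def2-TZVP//B3LYP-D3(BJ)/def2-SVP in the gas phase that comes to 18.5 kcal/mol. Regarding the height of the climb, the blind forecast of 24.0 kcal/mol for the barrier in electronic energy above the minimum at the reactant end of the path at B3LYP-D3(BJ)/def2-SVP in the gas phase came out 10.4 kcal/mol too high.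

Beyond the saddle point the question is how the nitrogen stands to C2 once the oxygen has moved away from C9: at 74% of the stretch of the path in which the bonds change the electronic energy at B3LYP-D3(BJ)/def2-SVP in the gas phase is 2.1 kcal/mol above the minimum at the reactant end of the path, with N1-C2 at 1.86 Å (bond order 0.61), O5-C9 at 2.60 Å (0.04).

What remains is the character of the path as a whole. On the sequence of the two bonds, the blind forecast that O5-C9 would change before N1-C2 along the path holds: along the path O5-C9 changes before N1-C2. The forecast that the path would run in one stage holds: along the path the bonds change in one stage. Concerning the location of the transition state in terms of bond change, the forecast that the transition state would be early does not hold: judged by how far the bond changes have come, the transition state is central.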